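Student: Which bonds change in this boron compound, and how far apart do two kinds of calculation put its barrier?

Tutor: Start with the groups that sit on and next to the reacting atoms in the reaction as drawn, `CC(C)(C)/[CH:7]=[CH:1]\[CH2:4][B:2](C)C>>CC(C)(C)[C@H:7]([B:2](C)C)[CH:1]=[CH2:4]`. A tert-butyl group stands on C7, and two methyl groups stand on the boron atom B2.

As drawn, from left to right, this step is a 1,3-borotropic shift of an allylboron compound.

Now take the reactant, `C[B:2](C)[CH2:4]/[CH:1]=[CH:7]\C(C)(C)C`, atom by atom. Boron B2 has three bonds to carbon: two to its methyl groups and one to the methylene carbon C4. It bears no hydrogen and no formal charge. C4 holds two hydrogens and links the boron atom to the alkene carbon C1. C1 carries one hydrogen and is double-bonded to C7, and C7 carries one hydrogen besides the tert-butyl group. Across that double bond, C4 and the tert-butyl group stand on the same side, cis as drawn. No ring is drawn on either side of the reaction. The chain C4, C1, C7 is the three-carbon frame of the step, with boron on its C4 end in the reactant.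

Four bonds take part. B2-C4 breaks and B2-C7 forms, so the boron atom passes to the other end of the same chain. C1-C7 drops to a single bond, and C1-C4 rises to a double bond. No bond to the methyl groups on boron or to the tert-butyl group changes.

What is new in the product, `[CH2:4]=[CH:1][C@@H:7]([B:2](C)C)C(C)(C)C`, is a terminal methylene end at C4 and a stereocentre at C7, drawn with one configuration: C7 now bears the boron atom, the tert-butyl group, one hydrogen and the vinyl group.

On geometries from B3LYP-D3(BJ)/def2-SVP throughout: electronic energies in the gas phase, with barriers from the reactant at its lowest located minimum. -2.1 kcal/mol: by so much this step's barrier moves from B3LYP-D3(BJ)/def2-SVP, 19.3 kcal/mol, to ωB97M-V/def2-TZVP, 17.2 kcal/mol. Among the 49 steps of its class computed alike the median move is -1.6 kcal/mol; between -2.9 kcal/mol and -0.7 kcal/mol lie eight of ten: this step lies inside that span. Add the class's median to a barrier at B3LYP-D3(BJ)/def2-SVP: in eight of ten or more of these steps the sum lay within 1.3 kcal/mol of the barrier at ωB97M-V/def2-TZVP; on a next step of the class allow for as much. This step's own sum, 17.7 kcal/mol, misses its barrier at ωB97M-V/def2-TZVP by 0.5 kcal/mol: within the allowance; taken as it is, the barrier at B3LYP-D3(BJ)/def2-SVP misses that at ωB97M-V/def2-TZVP by 2.1 kcal/mol; this step is one of the 49 steps counted.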